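`[Pd+:2]<-1(<-[P:4](C(C)C)(CC[P:6]1(C(C)C)C(C)C)C(C)C)[CH2:1][CH2:3]c1c(c(Br)ccc1)N(C1=NCCN1)CC1CC1`

Around Pd2 sit P4, P6 and C1, and C1 leads on to C3, which holds H3 and the aryl ring. That ring carries, beside its link to C3, a nitrogen with an imidazoline ring and a cyclopropylmethyl group, and a bromine next to that nitrogen. Here is the step: `[Pd+:2]<-1(<-[P:4](C(C)C)(CC[P:6]1(C(C)C)C(C)C)C(C)C)[CH2:1][CH2:3]c1c(c(Br)ccc1)N(C1=NCCN1)CC1CC1>>[PdH+:2]<-1<-2(<-[CH2:1]=[CH:3]2c2c(c(Br)ccc2)N(C2=NCCN2)CC2CC2)<-[P:4](CC[P:6]1(C(C)C)C(C)C)(C(C)C)C(C)C`

The step is the loss of a beta hydrogen from a cationic palladium alkyl to the metal. Reading tip: an arrow in the drawing shows a ligand atom that lends electrons to the metal, and neighbouring carbons with arrows are held side-on as one unit. In the starting complex Pd2 bears bis(diisopropylphosphino)ethane. Energies and coordinates rest on the neural network potential OrbMol v2. Now the bookkeeping: by the drawing, Pd2-H3 forms, and C3-H3 breaks; C3 joins Pd2 as part of the bound alkene. Look twice here: at the start H3 and C3 are held by Pd2 in an agostic contact that is not drawn. At the start C1 stands across Pd2 from P6, at the end the former H3 from P4, and no rearranged form was computed. Keep in mind: the complex bears one positive charge in all, with no counterion.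

The forecaster worked blind, with the structures, the kind of step and a remark on the starting form in front of it, and no number. It read the start as a cationic, square-planar palladium alkyl whose C3-H3 bond already leaned onto the metal, so it took most of the distortion as paid for and the step as a short slide of H3 from C3 to Pd2. The chelating diphosphine, a strong donor with a compact bite, seemed to hold the plane rigid and to feed the breaking bond with electrons, which pointed to a small barrier. Against that, the end put the hydride opposite a phosphine, two strong donors facing each other, and the isopropyl groups pressed on the new olefin and on the aryl at C3. The side-on double bond between C1 and C3 won back much of that cost, it reasoned, though the ortho amino-imidazoline twisted the ring and limited conjugation with it. It therefore placed the olefin hydride slightly above the agostic minimum, with the saddle only a little higher. A mildly uphill step suggested a somewhat late saddle, with Pd2-H3 already near a true hydride length and C3-H3 well stretched.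

Now for the calculation. The earlier and later steps of the cycle were not computed. First the hydrogen itself. At the outset C3-H3 is 1.20 Å, at the top 1.69 Å. On C3-H3 at the saddle point the forecaster named 1.50 Å, which is 0.19 Å too short. Pd2-H3 is 1.60 Å at the top and 1.57 Å at the finish. On Pd2-H3 in the transition state the forecaster named 1.63 Å, which is 0.03 Å too long. Then the frame around it. Pd2-C3 is 2.30 Å at the outset and 2.27 Å at the top. Pd2-C1 runs from 2.04 Å through 2.15 Å at the top to 2.28 Å. C1-C3 measures 1.41 Å at the top, against 1.49 Å at the outset and 1.37 Å at the finish. Pd2-P4 is 2.26 Å at the outset, 2.33 Å at the top and 2.37 Å at the finish. Pd2-P6 goes from 2.34 Å at the outset to 2.29 Å at the top and to 2.25 Å at the finish. The angle C1-Pd2-P4 passes from 100° through 100° at the top to 92°.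

Then the energies. OrbMol v2 imitates ωB97M-V/def2-TZVPD; a small network taught at this level on similar steps corrected the electronic energies. Bookmark this: electronic energies include no zero-point energy, while a hydrogen moves in this step. The scale is gas-phase electronic energy, from the starting form. The computation returns a climb of 4.5 kcal/mol to the saddle point. The barrier comes from a single starting conformer. The forecast of 4.5 kcal/mol for the barrier met the computed value. The second minimum sits 2.7 kcal/mol above the first. For end minus start the guess came to 2.5 kcal/mol, 0.2 kcal/mol too low. Last note for the margin: one barrier of the step, forward or back, lies near the method's error.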